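Which groups sit on or next to the reacting atoms of `O=c1o[cH:5][cH:4][cH:3][cH:1]1.CC(=O)/[CH:8]=[CH:6]/N(C)C>>CC(=O)[C@@H:8]1[C@H:1]2C(=O)O[C@H:5]([CH:4]=[CH:3]2)[C@H:6]1N(C)C`? In the six-membered ring of `O=c1[cH:1][cH:3][cH:4][cH:5]o1`, C5 is bonded to the ring oxygen and C1 to the ring carbonyl carbon, and each of these two atoms carries one hydrogen. In `CC(=O)/[CH:8]=[CH:6]/N(C)C`, C8 bears an acetyl group and C6 a dimethylamino group, and each of these two also carries one hydrogen.

The step drawn here, read from left to right, is a Diels-Alder reaction of a 2-pyrone with an alkene.

Which atoms of the pyrone make up the diene? The four carbons C1, C3, C4 and C5 do: C1-C3 and C4-C5 are its two double bonds, joined by the single bond C3-C4. The alkene brings the double bond C8-C6.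

Which ends are joined to which? Two bonds form. C1-C8 links the carbon beside the ring carbonyl to the carbon with the acetyl group, and C5-C6 links the carbon beside the ring oxygen to the carbon with the dimethylamino group.

What becomes of the double bonds? C1-C3, C4-C5 and C8-C6 each drops to a single bond, and C3-C4 rises to a double bond.

What is new in `CC(=O)[C@H:8]1[C@H:6](N(C)C)[C@H:5]2[CH:4]=[CH:3][C@@H:1]1C(=O)O2`? A six-membered carbon ring runs through C1, C8, C6, C5, C4 and C3, and the ester link spans C1 and C5. The product is a bicycle with three bridges of two atoms each, and C1 and C5 are its bridgeheads. All four reacting carbons now have four single bonds, one of them to hydrogen.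

Barriers from the separated molecules, in electronic energy, in the gas phase, on geometries optimised at B3LYP-D3(BJ)/def2-SVP.

This step's barrier is 21.5 kcal/mol at B3LYP-D3(BJ)/def2-SVP and 25.0 kcal/mol at ωB97M-V/def2-TZVP: it moves by +3.5 kcal/mol. That move has a median of +4.7 kcal/mol in its class (180 steps computed alike) and runs from +3.9 kcal/mol to +6.2 kcal/mol in eight of ten: this step lies under the lower end of that span. For a next step of this class computed alike, add the class's median to its barrier at B3LYP-D3(BJ)/def2-SVP and allow 1.5 kcal/mol either way for the barrier at ωB97M-V/def2-TZVP: it held in eight of ten or more of these steps. Left as it stands, this step's 21.5 kcal/mol at B3LYP-D3(BJ)/def2-SVP lies 3.5 kcal/mol from its barrier at ωB97M-V/def2-TZVP; once the median is added the distance is 1.2 kcal/mol (the sum: 26.2 kcal/mol): within the allowance; the allowance is the longer of the span's two sides from the median, so a step beyond the end nearer the median can still lie within the allowance. The 180 steps counted include this step.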